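The bonds to make and break all stand in `FC(F)(F)OC[C:1]#[CH:5].Cl[B:3](Cl)[Cl:6]>>FC(F)(F)OC/[C:1](=[CH:5]/[Cl:6])[B:3](Cl)Cl`: C1-B3 and C5-Cl6 form, B3-Cl6 breaks.

As drawn, from left to right, this step is a haloboration of an alkyne, boron and the halogen adding to one side over four centres.

On the left stand two molecules. One is an alkyne with C1 and C5 joined by a triple bond: C5 is the terminal carbon and carries one hydrogen, while C1 carries a methylene group, whose oxygen bears a trifluoromethyl group. The other is boron trichloride, with B3 at the centre and three chlorines around it, Cl6 among them. On the right stands one molecule, an alkene. C1-C5 is a double bond there. C1 now holds the methylene group and B3, and B3 has two chlorines left, with C1 as its third partner. C5 holds its hydrogen and Cl6, the chlorine that passes from B3 to C5. Across the double bond, Cl6 stands cis to B3 and trans to the methylene group.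

The comparison is of electronic energies in the gas phase; both levels are run on one set of geometries, from B3LYP-D3(BJ)/def2-SVP; each reaction energy is taken between the separate, relaxed molecules of the two sides.

For this step the calculation gives a reaction energy of -18.0 kcal/mol at M06-2X/def2-TZVP and of -19.1 kcal/mol at ωB97M-V/def2-TZVP: the reaction energy shifts by -1.1 kcal/mol.

In this class, with 62 steps counted, the shift has its median at -1.2 kcal/mol; -1.7 kcal/mol to -0.5 kcal/mol holds eight of ten; among those counted, this step lies inside that span.

Given a further step of the class, the estimate of the reaction energy at ωB97M-V/def2-TZVP is the value at M06-2X/def2-TZVP less 1.2 kcal/mol; the margin is 0.7 kcal/mol, that span's farthest reach from its median; it is the shift's spread that the margin measures: how near either level comes to the true value is another matter.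

For this step the rule yields -18.0 kcal/mol less 1.2 kcal/mol, that is -19.2 kcal/mol; at ωB97M-V/def2-TZVP the calculation gives -19.1 kcal/mol; 0.1 kcal/mol apart, inside the margin.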